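The bonds to be made and broken can be read from `FC(F)C[C:8]#[CH:1].C[BH:3]C>>C[B:3](C)/[CH:1]=[CH:8]/CC(F)F`: C1-B3 and C8-H3 form, and B3-H3 breaks. As drawn, from left to right, this step is a hydroboration of an alkyne by a free monomeric borane, boron and hydrogen adding to one side over four centres.

The alkyne partner is `[CH:1]#[C:8]CC(F)F`, and its triple bond joins C1 and C8. C1 is the terminal carbon and bears a hydrogen atom. C8 is the internal alkyne carbon and bears a methylene group. The other neighbour of that methylene group is a carbon carrying two fluorine atoms and one hydrogen atom. This difluoromethyl carbon lies two bonds from C8 and three bonds from C1, and neither alkyne carbon bears a fluorine atom itself. The boron partner is `C[BH:3]C`, dimethylborane. Its boron atom, B3, has three neighbours: two methyl groups and H3. Neither partner carries a formal charge.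

The product is `C[B:3](C)/[CH:1]=[CH:8]/CC(F)F`. Read atom by atom, the drawing accounts for every reacting centre. B3 now has C1 as its third neighbour, in the place that H3 held, and its two methyl groups stay on it. C1 keeps its hydrogen atom and its link to C8, and it gains B3. C8 keeps its methylene group and its link to C1, and it gains H3. The two new bonds therefore end on the two carbons of the former triple bond: boron on the terminal carbon, the migrating hydrogen on the carbon that bears the chain. C1-C8 is drawn triple in the alkyne and double in the product.

The drawn double bond also fixes the arrangement around it. B3 on C1 and the methylene group on C8 stand on opposite sides, so B3 and H3 stand on the same side. The chain with its two fluorine atoms comes through the step with all its bonds unchanged, as do the two boron-methyl bonds. All of the bond changes are confined to B3, H3, C1 and C8, and they belong to a single step, from the pair of partners to the product.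

Counted from the complex of the two partners, the energies are electronic, at B3LYP-D3(BJ)/def2-SVP in the gas phase; how far a bond has come is measured by the share made of its change in Wiberg bond order from end to end of the path. The step has a barrier of 6.1 kcal/mol and a reaction energy of -48.7 kcal/mol. The saddle point in numbers: C1-B3 1.75 Å (bond order 0.57), C8-H3 1.84 Å (bond order 0.13) and B3-H3 1.25 Å (bond order 0.75). At the saddle point the three forming and breaking bonds have come 29% of their way on the mean; its class, 92 steps computed alike, has a median of 28%, with eight of ten from 21% to 34%: this step lies inside that span. Halved at the median of their reaction energies, -48.9 kcal/mol, these steps show a median of 26% at the saddle points of the more downhill half and of 29% in the other half: 3 points apart, the more downhill half the less far along, but step by step the tie is weak (a correlation of +0.27 between reaction energy and progress; under +0.50): in this class the two halves do not part clearly; this step is of the less downhill half. Beside two other classes computed alike, from the most downhill on, each with its median reaction energy and the median of how far the bonds have come at its saddle points: this step's own class, 92 steps: -48.9 kcal/mol, 28%; 35 steps of the kind a haloboration of an alkyne, boron and the halogen adding to one side over four centres: -12.2 kcal/mol, 41%; 495 steps of the kind a cheletropic loss of sulfur dioxide from a 3-sulfolene to a diene: +1.0 kcal/mol, 54%. A next step of this step's class has 7 points to allow for around the class's median: eight of ten or more of its steps keep within that. At the more reliable ωB97M-V/def2-TZVP the median reaction energy for the cheletropic loss of sulfur dioxide from a 3-sulfolene to a diene would be about +14 kcal/mol in place of +1.0 kcal/mol.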